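The question is what happens, bond by bond, in the step `CC(=O)[C:4]#[N+:8][O-:6].C[C:9]#[C:2]c1ccccn1>>CC(=O)[c:4]1[n:8][o:6][c:2](-c2ccccn2)[c:9]1C`, and how high its barrier is. Two bonds have to be made, C4-C9 and O6-C2, and the drawing shows none that has to break outright. C4-N8 is a triple bond on the left and part of the new ring on the right. C9-C2 is likewise a triple bond on the left and part of that ring on the right, while O6 and N8 remain joined. As drawn, from left to right, this step is a 1,3-dipolar cycloaddition of a nitrile oxide to an alkyne. Partner A is `CC(=O)[C:4]#[N+:8][O-:6]`, which bears C4, O6 and N8, and partner B is `C[C:9]#[C:2]c1ccccn1`, which bears C2 and C9.

Groups sit directly on the reacting carbons: C4 carries the acetyl group, C9 a methyl group and C2 a pyridine ring, joined through the carbon next to the ring nitrogen. The product is drawn with a five-membered ring. That leaves several questions. How far have the new bonds come at the transition state? Do they form at one pace, or does one of them run ahead? Which partner gives electrons? What does it cost to bend each partner into shape, how high is the climb, and where does the step end?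

Start with the geometry. The optimised saddle point has lengths of 2.23 Å for C4-C9 and 2.50 Å for O6-C2 at the transition state. For comparison, the path finishes with C4-C9 at 1.44 Å at the product end of the path and O6-C2 at 1.36 Å. The bond orders are of Wiberg's kind, in the IAO basis and the charges are IAO charges. The bond order of C4-C9 at the transition state, 0.26, is larger than that of O6-C2, 0.14. On the two triple bonds of the drawing, the same structure carries a bond order of 2.04 for C4-N8 at the transition state and a bond order of 2.50 for C9-C2. C4-C9 has covered 22% of the way to its product bond order, and O6-C2 has covered 12% of the way to its product bond order. Along the path O6-C2 lags behind C4-C9.

Where between reactant and product does this point lie? The two forming bonds have made 17% of their change in bond order on average at the transition state, and the transition state is early. Does the path pause on the way? The path runs in one stage, with a synchronicity of 0.73 at the transition state.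

Energies come in at this point. The level is B3LYP-D3(BJ)/def2-SVP in the gas phase and the energies are given in electronic energy, unless something else is named; a barrier is counted from the separated molecules. Now the electrons: which way do they go between the partners? The gap from the HOMO of partner B to the LUMO of partner A, 4.2 eV, is smaller than the gap from the HOMO of partner A to the LUMO of partner B, 6.4 eV. Turning to the charge itself, partner B has given up 0.05 e of charge at the transition state, and partner A has taken up 0.05 e of charge at the transition state.

Bending each partner into shape has a price, and the electronic distortion energy of partner A at B3LYP-D3(BJ)/def2-SVP in the gas phase, 16.0 kcal/mol, is larger than that of partner B, 7.7 kcal/mol. Once in shape, the partners meet with an electronic interaction energy of -14.3 kcal/mol between the two distorted partners at the transition state at B3LYP-D3(BJ)/def2-SVP in the gas phase. How high is the climb, then? The calculation gives a barrier of 9.3 kcal/mol in electronic energy above the separated molecules at B3LYP-D3(BJ)/def2-SVP in the gas phase. The path closes with a -86.0 kcal/mol reaction energy in electronic energy between the separate, relaxed molecules of the two sides at B3LYP-D3(BJ)/def2-SVP in the gas phase.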